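Reaction as drawn: `FC(F)(F)[C:6]#[N+:5][N-:1][CH:3]=[CH2:2]>>FC(F)(F)[C:6]1=[N:5][N:1]=[CH:3][CH2:2]1`.

Left side, reading off what sits where. C6 carries the trifluoromethyl group, three fluorines on the carbon attached to it, and this is the one substituent in the molecule that is something other than hydrogen. N5 and N1 carry nothing beyond their neighbours in the chain. C3 has one hydrogen and is attached to N1. C2 is a methylene end with two hydrogens, attached to C3 alone. Formal charges as drawn: plus on N5, minus on N1. The reacting atoms make an open chain of five, C6, N5, N1, C3, C2, with the trifluoromethyl group at one terminus and the methylene at the other. C6-N5 is drawn as a triple bond, C3-C2 as a double bond, N1-C3 and N1-N5 as single bonds.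

Right side. The product is a five-membered ring of three carbons and two nitrogens, drawn with no formal charges. Going round it: C6, N5, N1, C3, C2, and back to C6. The trifluoromethyl group is still on C6, C3 still has its one hydrogen, and C2 still has its two, now sitting between C3 and C6. C6-N5 and N1-C3 are drawn as double bonds.

As drawn, from left to right, this step is a 1,5-electrocyclisation of an N-vinyl nitrile imine.

Bookkeeping, bond by bond, for later. One new bond forms: C6-C2, joining the two termini of the chain, so the ring closes there. C3-C2 drops to a single bond. N1-C3 rises to a double bond. C6-N5 goes from the triple bond of the left side to the double bond of the right side. N1-N5 is drawn single on both sides. Nothing breaks: every link of the chain is still present in the ring. One molecule goes in and one comes out, with the same atoms, and no hydrogen changes its carbon. The plus and the minus on the two neighbouring nitrogens are gone on the right.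

Questions to carry along the path: at the saddle point, how far has C6-C2 come between open chain and ring? And where does this step stand among others of its kind?

How far a bond has come means the share that it has made of its change in Wiberg bond order between the path's two ends; energies are electronic, at B3LYP-D3(BJ)/def2-SVP, in the gas phase, counted from the minimum at the reactant end of the path. 17.8 kcal/mol is the barrier, -41.0 kcal/mol the reaction energy. The saddle point in numbers: C6-C2 2.41 Å (bond order 0.33). The 104 steps of its class, computed alike, have a median of 26% for how far the forming bond has come at the saddle point, and eight of ten lie between 25% and 28%; here it is 26%: this step lies at that median. Halved at the median of their reaction energies, -39.9 kcal/mol, these steps show a median of 26% at the saddle points of the more downhill half and of 27% in the other half: within a point of each other: in this class the two halves do not part; this step is of the more downhill half. Three classes, computed alike and ordered by their median reaction energies, each with that median and, behind it, the median of how far the bonds have come at its saddle points: this step's class, 104 steps: -39.9 kcal/mol, 26%; a 1,3-dipolar cycloaddition of a nitrone to a nitrile, 57 steps: -16.6 kcal/mol, 40%; a 1,3-dipolar cycloaddition of nitrous oxide to an alkene, 76 steps: +0.9 kcal/mol, 42%. Eight of ten or more of the steps of this step's class keep within 2 points of its median; allow for as much on a next step of the class. This step's reaction energy is better taken from ωB97M-V/def2-TZVP, which on the same geometries gives -53.2 kcal/mol. At ωB97M-V/def2-TZVP the median reaction energy for this step's class would be about -51 kcal/mol in place of -39.9 kcal/mol. At ωB97M-V/def2-TZVP the median reaction energy for the 1,3-dipolar cycloaddition of nitrous oxide to an alkene would be about -5 kcal/mol in place of +0.9 kcal/mol, so over half of the steps counted for it are downhill, not uphill.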